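The forecaster could see the structures and the bonds that change, and it could see no number from the calculation. The step as drawn is `Fc1c(F)c(F)c([N:8]=[N+:7]=[N-:2])c(F)c1F.C/[CH:9]=[CH:4]\C>>C[C@@H:9]1[N:8](c2c(F)c(F)c(F)c(F)c2F)[N:7]=[N:2][C@@H:4]1C`. As drawn, from left to right, this step is a 1,3-dipolar cycloaddition of an azide to an alkene. Partner A is `[N-:2]=[N+:7]=[N:8]c1c(F)c(F)c(F)c(F)c1F`, which bears N2, N7 and N8, and partner B is `C/[CH:9]=[CH:4]\C`, which bears C4 and C9.

Read from the drawing, the azide chain runs from N8, which bears the aryl ring, through the central N7 to the terminal N2. The ring on N8 carries five fluorine atoms. The alkene joins C9 to C4, and each of these carbons bears one methyl group. The drawn azide has a positive formal charge on N7 and a negative one on N2, and the drawn product has neither. Two bonds form, N8-C9 and N2-C4, and they close a five-membered ring of N8, N7, N2, C4 and C9. C9-C4 drops to a single bond, and N8-N7 drops to a single bond as well. The drawn product has a double bond between N7 and N2.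

The forecaster reasoned that the pentafluorophenyl group would withdraw electron density strongly from the azide. It reasoned that this should make the terminal N2 the more electrophilic end. The forecaster judged that the two methyl groups would leave the alkene electron-rich relative to the azide. It expected donation from the alkene into the azide to be the main interaction, and it expected this donation to favour bonding at N2. N8 should be the weaker electrophilic site and should also be encumbered by the aryl group. From this the forecaster expected N2-C4 to be the shorter forming bond at the transition state, and it expected N8-C9 to stay the longer one. The forecaster reasoned that an azide would have to bend strongly away from linearity to react with a simple alkene. It judged that this bending would be the main cost behind the barrier. The forecaster pictured the transition state as central between reactant and product, since the bending of the azide should have gone ahead while the new bonds would still be long.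

In the calculation, the path has a single stage, and the saddle point has a single imaginary frequency of 323i cm-1. The optimised structure has N8-C9 at 2.23 Å at the transition state. The forecast of 2.35 Å for N8-C9 is 0.12 Å longer than the calculated value and counts as a hit. The other new bond appears as N2-C4 at 2.09 Å. The forecast of 2.15 Å for N2-C4 is 0.06 Å longer than the calculated value and counts as a hit. N2-C4 at the transition state, 2.09 Å, is shorter than N8-C9, 2.23 Å. The path ends with N8-C9 at 1.48 Å at the product end of the path and N2-C4 at 1.49 Å. In the motion across the saddle point, N8-C9 makes up 34% of the stretching of the two forming bonds in the imaginary mode, and N2-C4 makes up 66% of the stretching of the two forming bonds in the imaginary mode.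

The next question concerns the electrons shared in each bond, and bond orders are Wiberg bond orders in the IAO basis and charges are IAO charges, at B3LYP-D3(BJ)/def2-SVP. The forming bonds reach a bond order of 0.27 for N8-C9 at the transition state and a bond order of 0.38 for N2-C4. The bonds already present in the partners stand with a bond order of 1.36 for N8-N7, a bond order of 1.51 for C9-C4 and a bond order of 2.08 for N2-N7. N8-C9 stands at 29% of its change in bond order, and N2-C4 stands at 39% of its change in bond order. On average the two forming bonds stand at 34% of their change in bond order. The blind forecast that the transition state would be central does not hold: the saddle point is early.

Charge comes next: partner A has taken up 0.16 e of charge at the transition state, and partner B has given up 0.16 e of charge at the transition state. On partner B, the calculation pairs C9 with a charge of -0.14 e at the reactant end of the path with C9 with a charge of -0.07 e at the transition state. Its neighbouring carbon shows C4 with a charge of -0.14 e at the reactant end of the path and C4 with a charge of -0.12 e at the transition state.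

Turning to the energies, unless the sentence names something else, read every energy as electronic energy at M06-2X/def2-TZVP on geometries from B3LYP-D3(BJ)/def2-SVP in the gas phase and every barrier as measured from the complex of the two partners. For the azide, the calculation assigns 22.1 kcal/mol of electronic energy to distort partner A into its transition-state shape at B3LYP-D3(BJ)/def2-SVP in the gas phase. The alkene needs 7.6 kcal/mol of electronic energy to distort partner B into its transition-state shape at B3LYP-D3(BJ)/def2-SVP in the gas phase. The electronic distortion energy of partner B at B3LYP-D3(BJ)/def2-SVP in the gas phase, 7.6 kcal/mol, is smaller than that of partner A, 22.1 kcal/mol. Against these stands an electronic interaction energy of -19.6 kcal/mol between the two distorted partners at the transition state at B3LYP-D3(BJ)/def2-SVP in the gas phase. Across the whole path, the calculation yields a reaction energy of -22.6 kcal/mol at M06-2X/def2-TZVP//B3LYP-D3(BJ)/def2-SVP in the gas phase, in electronic energy, between the minima at the two ends of the path. The first of two barriers is a 10.2 kcal/mol barrier at B3LYP-D3(BJ)/def2-SVP in the gas phase, in electronic energy, above the separated molecules. The other barrier is a 26.3 kcal/mol barrier at M06-2X/def2-TZVP//B3LYP-D3(BJ)/def2-SVP in the gas phase, in electronic energy, above the complex of the two partners. The blind forecast of 22.0 kcal/mol for the barrier in electronic energy above the complex of the two partners at M06-2X/def2-TZVP//B3LYP-D3(BJ)/def2-SVP in the gas phase lies 4.3 kcal/mol under the calculated value.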